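In `C[S:3]C` the sulfur S3 carries two methyl groups and no other substituent. The partner `[Br:9][CH2:7]C1CC1` contains a three-membered carbon ring. That ring bears the methylene carbon C7, and C7 carries the bromine Br9. With labels on the reacting atoms, the step reads `C[S:3]C.C1CC1[CH2:7][Br:9]>>C[S+:3](C)[CH2:7]C1CC1.[Br-:9]`. Two bonds change: S3-C7 forms and C7-Br9 breaks. On the right-hand side S3 bears three carbon groups and a formal positive charge, and Br9 stands alone as the bromide anion.

As drawn, from left to right, this step is a bimolecular alkylation of a sulfide by an alkyl halide to a sulfonium salt.

From these structures the forecaster reasoned that S3 would attack C7 from the side opposite to Br9. It judged sulfur a soft neutral nucleophile and bromide a good leaving group. The forecaster concluded that a neutral sulfide attacking a primary bromide should meet a barrier typical of that pairing. The forecaster reasoned that a neutral sulfur and a leaving group departing as an anion should let the two bonds change together. The forecaster expected neither bond change to run ahead. The transition state was expected to lie near the middle of the path because the two ends should stand close in energy. The path was expected to run in one stage through a single transition state with no hidden intermediate.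

For all that comes next, the level is B3LYP-D3(BJ)/ma-def2-SVP (with p functions on hydrogen) in a conductor-like polarizable continuum model of acetonitrile and the energies are given in electronic energy, unless something else is named; a barrier is counted from the complex of the two partners; the geometries were optimised in that medium too. For the bonds, the charges are IAO charges and the bond orders are of Wiberg's kind, in the IAO basis.

How many stages does the path have? The blind forecast that the path would run in one stage holds: the path runs in one stage. Where does the transition state lie? The transition state comes at 47% of the stretch of the path in which the bonds change. At C7, which holds both changing bonds, at 47% of the stretch of the path in which the bonds change the electronic energy at B3LYP-D3(BJ)/ma-def2-SVP (with p functions on hydrogen) in a conductor-like polarizable continuum model of acetonitrile is 11.7 kcal/mol above the complex of the two partners, with S3-C7 at 2.67 Å (bond order 0.27), C7-Br9 at 2.65 Å (0.37). For the height of this saddle point, the calculation gives a barrier of 18.1 kcal/mol in electronic energy above the complex of the two partners at ωB97M-V/def2-TZVP//B3LYP-D3(BJ)/ma-def2-SVP (with p functions on hydrogen) in a conductor-like polarizable continuum model of acetonitrile. The path's own profile has a barrier of 11.7 kcal/mol in electronic energy above the complex of the two partners at B3LYP-D3(BJ)/ma-def2-SVP (with p functions on hydrogen) in a conductor-like polarizable continuum model of acetonitrile. The blind forecast of 20.0 kcal/mol for the barrier in electronic energy above the complex of the two partners at B3LYP-D3(BJ)/ma-def2-SVP (with p functions on hydrogen) in a conductor-like polarizable continuum model of acetonitrile was 8.3 kcal/mol too high. On the position of the saddle point, the blind forecast that the transition state would be central holds: judged by how far the bond changes have come at the transition state, 45% on average (under 40% early, over 60% late), the transition state is central; the per cent of the stretch says where it lies on the way, which is another measure.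

Do S3-C7 and C7-Br9 change together or one after the other? The blind forecast that the two bonds would change together along the path does not hold: along the path C7-Br9 changes before S3-C7. Each bond has its own mark on the stretch: C7-Br9 reaches half of its change at 39% of the stretch of the path in which the bonds change, and S3-C7 reaches half of its change at 63% of that stretch.

Then, for S3 and Br9, at 99% of the stretch of the path in which the bonds change the electronic energy at B3LYP-D3(BJ)/ma-def2-SVP (with p functions on hydrogen) in a conductor-like polarizable continuum model of acetonitrile is 2.4 kcal/mol below the complex of the two partners, with S3-C7 at 1.99 Å (bond order 0.86), C7-Br9 at 3.17 Å (0.03). The point at 99% of that stretch is not the path's end: its energy stands 8.8 kcal/mol above the minimum at the product end of the path. The step has a -11.2 kcal/mol reaction energy in electronic energy between the minima at the two ends of the path at B3LYP-D3(BJ)/ma-def2-SVP (with p functions on hydrogen) in a conductor-like polarizable continuum model of acetonitrile. At this level and between these minima, the step runs further downhill than the forecaster's guess that the two ends would stand close in energy.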